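Four bonds are at stake in `FC(F)[CH2:5][OH:9].COc1ccccc1[N:4]=[CH2:7]>>FC(F)[CH:5]=[O:9].COc1ccccc1[NH:4][CH3:7]`: H5-C7 and H9-N4 form; H5-C5 and O9-H9 break. Read across the drawing, H5 leaves C5 for C7, and H9 leaves O9 for N4. C5 carries the difluoromethyl group and O9; N4 carries a benzene ring with a methoxy group on the neighbouring ring carbon, and C7 is the methylene end of the imine. In the drawing, C5-O9 rises to a double bond and C7-N4 drops to a single bond. The step drawn here, read from left to right, is an uncatalysed transfer of two hydrogens from an alcohol to an imine.

The saddle point and the minima on both sides were optimised at B3LYP-D3(BJ)/def2-SVP in the gas phase; each other level in this discussion is a single point on those geometries. Two questions stay open. How high is the barrier at the level of the geometry? How far does the number differ at each of the other levels? Energies are given in electronic energy at B3LYP-D3(BJ)/def2-SVP in the gas phase and a barrier is counted from the separated molecules, unless something else is named.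

Take the shifts level by level, those in the basis set of the geometry ahead of those in other basis sets. Beginning in that basis set, set against B3LYP-D3(BJ)/def2-SVP, B3LYP/def2-SVP//B3LYP-D3(BJ)/def2-SVP raises the barrier, counted from the separated molecules, by 5.7 kcal/mol; both barriers are in electronic energy in the gas phase. With a second functional in that basis set, set against B3LYP-D3(BJ)/def2-SVP, PBE0-D3(BJ)/def2-SVP//B3LYP-D3(BJ)/def2-SVP moves the barrier, counted from the separated molecules, by 0.9 kcal/mol: the two values count as about the same; both barriers are in electronic energy in the gas phase. With a third functional and another basis set, set against B3LYP-D3(BJ)/def2-SVP, M06-2X/6-311+G(d,p)//B3LYP-D3(BJ)/def2-SVP raises the barrier, counted from the separated molecules, by 11.6 kcal/mol; both barriers are in electronic energy in the gas phase. With a fourth functional and a further basis set, set against B3LYP-D3(BJ)/def2-SVP, ωB97X-D/def2-TZVP//B3LYP-D3(BJ)/def2-SVP raises the barrier, counted from the separated molecules, by 9.8 kcal/mol; both barriers are in electronic energy in the gas phase.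

Now the barriers themselves, in that order. The saddle point carries a barrier of 14.8 kcal/mol at B3LYP-D3(BJ)/def2-SVP in the gas phase, in electronic energy, above the separated molecules as the reference for all four shifts. The first single point returns a barrier of 20.5 kcal/mol at B3LYP/def2-SVP//B3LYP-D3(BJ)/def2-SVP in the gas phase, in electronic energy, above the separated molecules. The second returns a barrier of 13.9 kcal/mol at PBE0-D3(BJ)/def2-SVP//B3LYP-D3(BJ)/def2-SVP in the gas phase, in electronic energy, above the separated molecules. The third returns a barrier of 26.4 kcal/mol at M06-2X/6-311+G(d,p)//B3LYP-D3(BJ)/def2-SVP in the gas phase, in electronic energy, above the separated molecules. The fourth returns a barrier of 24.6 kcal/mol at ωB97X-D/def2-TZVP//B3LYP-D3(BJ)/def2-SVP in the gas phase, in electronic energy, above the separated molecules.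

The two ends of the step remain to be placed, in the same sequence. The step as drawn carries a reaction energy of -7.6 kcal/mol at B3LYP-D3(BJ)/def2-SVP in the gas phase, in electronic energy, between the separate, relaxed molecules of the two sides. The first single point returns a reaction energy of -7.5 kcal/mol at B3LYP/def2-SVP//B3LYP-D3(BJ)/def2-SVP in the gas phase, in electronic energy, between the separate, relaxed molecules of the two sides. The second returns a reaction energy of -8.2 kcal/mol at PBE0-D3(BJ)/def2-SVP//B3LYP-D3(BJ)/def2-SVP in the gas phase, in electronic energy, between the separate, relaxed molecules of the two sides. The third returns a reaction energy of -4.4 kcal/mol at M06-2X/6-311+G(d,p)//B3LYP-D3(BJ)/def2-SVP in the gas phase, in electronic energy, between the separate, relaxed molecules of the two sides. The fourth returns a reaction energy of -7.5 kcal/mol at ωB97X-D/def2-TZVP//B3LYP-D3(BJ)/def2-SVP in the gas phase, in electronic energy, between the separate, relaxed molecules of the two sides.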